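In `C[CH:2]=[N+:9]=[N-:6]` the carbon C2 carries a methyl group and one hydrogen and is bonded to N9, the central nitrogen, which bears the formal positive charge; the terminal nitrogen N6 bears the formal negative charge and no substituent. In `C[C:7](C=O)=[CH2:8]` C7 carries a methyl group and a formyl group, while C8 is a methylene end. The step under discussion is drawn as `C[CH:2]=[N+:9]=[N-:6].C[C:7](C=O)=[CH2:8]>>C[C@@H:2]1[N:9]=[N:6][C@@:7](C)(C=O)[CH2:8]1`. The step drawn here, read from left to right, is a 1,3-dipolar cycloaddition of a diazo compound to an alkene.

Reading the product against the reactants, two bonds form, C2-C8 and N6-C7, and a five-membered ring closes through C2, N9, N6, C7 and C8. C2-N9 drops to a single bond, and C8-C7 drops to a single bond as well. The methyl group and the formyl group stay on C7, which now also has N6 as a neighbour; the methyl group on C2 stays too, and C2 now has C8 as a neighbour.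

The saddle point between these two sides was located at B3LYP-D3(BJ)/def2-SVP, and all that follows stands on the geometries of that level. In the optimised structure the reacting atoms form a ring of five atoms, in the s-cis arrangement: the non-reacting carbonyl group on C7 has its oxygen on the same side of its bond to C7 as the double bond C8-C7. Two questions remain open. How high is the barrier to this saddle point, and what does the reaction energy come to? And how far do those numbers differ from one level to another?

For the energies that come now, unless something else is named, barriers are counted from the separated molecules and given in electronic energy, in the gas phase, at B3LYP-D3(BJ)/def2-SVP. The calculation gives a 5.8 kcal/mol barrier at B3LYP-D3(BJ)/def2-SVP in the gas phase, in electronic energy, above the separated molecules. For the step as a whole, the same level yields a -31.4 kcal/mol reaction energy at B3LYP-D3(BJ)/def2-SVP in the gas phase, in electronic energy, between the separate, relaxed molecules of the two sides.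

Three other levels enter as single points on these geometries, the saddle point's and those of the minima on both sides. M06-2X/def2-TZVP and ωB97M-V/def2-TZVP share a basis set and are taken in turn; ωB97X-D/def2-SVP shares its basis set with the level of the geometries and comes at the end.

The series opens with a 10.8 kcal/mol barrier at M06-2X/def2-TZVP//B3LYP-D3(BJ)/def2-SVP in the gas phase, in electronic energy, above the separated molecules. Beside it stands a -34.1 kcal/mol reaction energy at M06-2X/def2-TZVP//B3LYP-D3(BJ)/def2-SVP in the gas phase, in electronic energy, between the separate, relaxed molecules of the two sides. From B3LYP-D3(BJ)/def2-SVP to M06-2X/def2-TZVP//B3LYP-D3(BJ)/def2-SVP the barrier, counted from the separated molecules, rises by 5.0 kcal/mol; both barriers are in electronic energy in the gas phase.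

Next, on the same basis set, comes a 9.9 kcal/mol barrier at ωB97M-V/def2-TZVP//B3LYP-D3(BJ)/def2-SVP in the gas phase, in electronic energy, above the separated molecules. Its companion is a -38.2 kcal/mol reaction energy at ωB97M-V/def2-TZVP//B3LYP-D3(BJ)/def2-SVP in the gas phase, in electronic energy, between the separate, relaxed molecules of the two sides. From B3LYP-D3(BJ)/def2-SVP to ωB97M-V/def2-TZVP//B3LYP-D3(BJ)/def2-SVP the barrier, counted from the separated molecules, rises by 4.1 kcal/mol; both barriers are in electronic energy in the gas phase.

What remains is the level that keeps the basis set of the geometries. The series closes with an 8.7 kcal/mol barrier at ωB97X-D/def2-SVP//B3LYP-D3(BJ)/def2-SVP in the gas phase, in electronic energy, above the separated molecules. Its companion is a -38.8 kcal/mol reaction energy at ωB97X-D/def2-SVP//B3LYP-D3(BJ)/def2-SVP in the gas phase, in electronic energy, between the separate, relaxed molecules of the two sides. From B3LYP-D3(BJ)/def2-SVP to ωB97X-D/def2-SVP//B3LYP-D3(BJ)/def2-SVP the barrier, counted from the separated molecules, rises by 2.9 kcal/mol; both barriers are in electronic energy in the gas phase.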